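An acetyl group, an amino group and a methyl group sit on or next to the reacting atoms of this step: `C[C:7](=O)[CH:1](N)/[N:3]=[CH:5]\C>>C[C:7](=O)[CH:5](C)/[N:3]=[CH:1]\N`. The bonds that change in this step: a carbon-carbon bond forms, a carbon-carbon bond breaks, a carbon-nitrogen single bond becomes a double bond and a carbon-nitrogen double bond becomes a single bond; the members of its class, steps that start from one molecule, drawn from two public data sets and recomputed here, share this pattern. The sorting looks at the changing bonds and at which of them share an atom, at nothing beyond in the molecule; the members hold up to 10 non-hydrogen atoms.

The reactant is an open-chain imine. Its nitrogen, N3, is double-bonded to C5 and single-bonded to C1. C5 carries one hydrogen and the methyl group. C1 is a saturated carbon with four different neighbours: one hydrogen, the amino group, N3 and the carbonyl carbon C7 of the acetyl group. C7 bears the carbonyl oxygen and a methyl group of its own. Reactant and product are isomers, each with eight non-hydrogen atoms. The acetyl group changes its point of attachment between the two carbons on either side of N3. C1-C7 breaks and C7-C5 forms, while C1-N3 rises to a double bond and C5-N3 drops to a single bond. At the saddle point the reacting atoms form a ring of four atoms: C1, C7, C5 and N3. The product is an amidine: C1 now bears the amino group, one hydrogen and N3, and C5 is a saturated carbon bearing the acetyl group, the methyl group, one hydrogen and N3.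

The two barriers told here count from the minimum at the reactant end of the path; in this class one molecule passes through the saddle point; all at B3LYP-D3(BJ)/def2-SVP, geometries and harmonic frequencies too, as an ideal gas at 298.15 K and 1 atm. To the electronic barrier are added the changes in zero-point energy and thermal enthalpy and the entropy term, which is minus the temperature times the change in entropy. This step's barrier goes from 59.3 kcal/mol in electronic energy to 58.5 kcal/mol in free energy: by -0.8 kcal/mol. 139 steps of the class are counted: their median correction is -2.2 kcal/mol, and four of five run from -4.0 kcal/mol to -0.6 kcal/mol; this step's correction lies inside that range. For a further step of the class: its electronic barrier less 2.2 kcal/mol, margin 1.8 kcal/mol: enough in at least four of five counted steps. Checked on this step itself: 57.1 kcal/mol from the rule, 58.5 kcal/mol from the calculation, a distance of 1.4 kcal/mol, inside the margin.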